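`COC(OC)[C:3]1=[C:8](C(F)(F)F)[O:2][C:6](=[O:1])[C:7]1=[O:4]`

How high is the barrier of this step, and is there only one number for it?

Let us begin with the drawing. The reactant contains a five-membered ring. C8 bears the trifluoromethyl group and is bonded to the ring oxygen O2. C3 is its double-bond partner and bears a carbon with two methoxy groups. C6 and C7 are neighbours in the ring, and each carries a carbonyl oxygen: O1 on C6, O4 on C7. C6 is therefore bonded to O2 on one side and to C7 on the other.

Here is the reaction as drawn: `COC(OC)[C:3]1=[C:8](C(F)(F)F)[O:2][C:6](=[O:1])[C:7]1=[O:4]>>COC(OC)[C:3]([C:8](C(F)(F)F)=[O:2])=[C:7]=[O:4].[C-:6]#[O+:1]`. As drawn, from left to right, this step is a loss of carbon monoxide from a furan-2,3-dione to an alpha-oxoketene.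

Now read the changes off the two sides. O2-C6 breaks and C6-C7 breaks, so C6 leaves with O1 as carbon monoxide. In the open chain, O2-C8 rises to a double bond, C3-C8 drops to a single bond, and C7-C3 rises to a double bond; in the carbon monoxide, C6-O1 rises to a triple bond. How high is the saddle point on the way there? From which minimum is that height counted? What becomes of it when the geometries stay and the method of the energy changes?

We need a convention before any number: unless something else is named, an energy here is an electronic energy at ωB97M-V/def2-TZVP on geometries from B3LYP-D3(BJ)/def2-SVP in the gas phase, and a barrier is counted from the reactant at its lowest located minimum. On that footing, the calculation finds a barrier of 25.5 kcal/mol in electronic energy above the reactant at its lowest located minimum at ωB97M-V/def2-TZVP//B3LYP-D3(BJ)/def2-SVP in the gas phase.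

Next comes the starting point of the count. This step begins from a single molecule. The path has a minimum of its own at its reactant end, and a count can start there as well, which gives a barrier of 25.5 kcal/mol in electronic energy above the minimum at the reactant end of the path at ωB97M-V/def2-TZVP//B3LYP-D3(BJ)/def2-SVP in the gas phase.

Now keep the geometries and change the method of the energy: the barrier in electronic energy above the reactant at its lowest located minimum in the gas phase, always with the saddle point and the minima on both sides as optimised at B3LYP-D3(BJ)/def2-SVP, comes to 25.6 kcal/mol at B3LYP-D3(BJ)/def2-SVP, 24.8 kcal/mol at B3LYP/6-31G(d), 24.0 kcal/mol at B3LYP-D3(BJ)/6-31G(d), 27.7 kcal/mol at ωB97X-D/def2-TZVP and 25.5 kcal/mol at ωB97M-V/def2-TZVP. Three of these levels can be set against the one that produced the geometries. For the first of them, set against B3LYP-D3(BJ)/def2-SVP, B3LYP/6-31G(d)//B3LYP-D3(BJ)/def2-SVP moves the barrier, counted from the reactant at its lowest located minimum, by 0.8 kcal/mol, which counts as about the same, both in electronic energy in the gas phase. For the second, set against B3LYP-D3(BJ)/def2-SVP, B3LYP-D3(BJ)/6-31G(d)//B3LYP-D3(BJ)/def2-SVP lowers the barrier, counted from the reactant at its lowest located minimum, by 1.6 kcal/mol, both in electronic energy in the gas phase. For the third, set against B3LYP-D3(BJ)/def2-SVP, ωB97X-D/def2-TZVP//B3LYP-D3(BJ)/def2-SVP raises the barrier, counted from the reactant at its lowest located minimum, by 2.1 kcal/mol, both in electronic energy in the gas phase.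

Last comes the surrounding medium, with two continuum models for each of two solvents. Begin with one solvent: going from the gas phase to a conductor-like polarizable continuum model of toluene at B3LYP-D3(BJ)/def2-SVP, in electronic energy, raises the barrier, counted from the reactant at its lowest located minimum, by 1.1 kcal/mol. With its second model, going from the gas phase to the SMD (solvation model based on density) continuum model of toluene at B3LYP-D3(BJ)/def2-SVP, in electronic energy, raises the barrier, counted from the reactant at its lowest located minimum, by 1.8 kcal/mol. Turning to the other solvent, going from the gas phase to a conductor-like polarizable continuum model of acetonitrile at B3LYP-D3(BJ)/def2-SVP, in electronic energy, raises the barrier, counted from the reactant at its lowest located minimum, by 2.0 kcal/mol. Its second model completes the set: going from the gas phase to the SMD (solvation model based on density) continuum model of acetonitrile at B3LYP-D3(BJ)/def2-SVP, in electronic energy, raises the barrier, counted from the reactant at its lowest located minimum, by 3.1 kcal/mol.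

Where does the step lead? It leads to the alpha-oxoketene and carbon monoxide. The step ends on a reaction energy in electronic energy between the minima at the two ends of the path at B3LYP-D3(BJ)/def2-SVP in the gas phase that comes to 10.9 kcal/mol. The same step carries a reaction energy in electronic energy between the minima at the two ends of the path at ωB97M-V/def2-TZVP//B3LYP-D3(BJ)/def2-SVP in the gas phase that comes to 5.5 kcal/mol.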